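What sits on the reacting atoms? The reaction as drawn is `CC(C)(C)[CH:6]=[C:4]=O.BrC=[C:2]=[O:9]>>CC(C)(C)[C@H:6]1[C:4](=O)[O:9]/[C:2]1=C/Br`. One partner, `CC(C)(C)[CH:6]=[C:4]=O`, is a ketene: C4 stands between an oxygen and C6, doubly bonded to both, and C6 carries a tert-butyl group and one hydrogen. The other partner, `[O:9]=[C:2]=CBr`, is a ketene too: C2 is doubly bonded to O9 and to a carbon that carries a bromine and one hydrogen.

Which atoms of the two partners end up joined? In the product, `CC(C)(C)[C@H:6]1[C:4](=O)[O:9]/[C:2]1=C/Br`, C6 is bonded to C2 and C4 is bonded to O9. C6-C2 forms between the carbon with the tert-butyl group and the central carbon of the other ketene. C4-O9 forms between the central carbon of the tert-butyl ketene and the oxygen of the bromine-bearing ketene. Each partner thus supplies two neighbouring atoms: C6 and C4 from one, C2 and O9 from the other.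

What ring results? The atoms C6, C4, O9 and C2 close a four-membered ring, and the product is a lactone, with C4 as its carbonyl carbon and O9 as its ring oxygen. The tert-butyl group stands on the ring atom C6, which now carries four different neighbours: that group, a hydrogen, C4 and C2.

What becomes of the double bonds? C6-C4 drops to a single bond, and C2-O9 drops to a single bond. C4 keeps its other oxygen as a carbonyl group. C2 keeps its double bond to the carbon with the bromine, and so the bromine stands outside the ring.

How high is the barrier of this step?

No structure was relaxed in a solvent: each number there rests on single points at the gas-phase geometries and is set against the gas phase; energies are electronic, at B3LYP-D3(BJ)/def2-SVP, the barrier counted from the complex of the two partners; 0.5 kcal/mol or less counts as about the same. For this step the calculation finds a barrier of 22.6 kcal/mol in the gas phase.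

In acetonitrile the conductor-like model lowers the barrier by 3.7 kcal/mol and SMD lowers it by 3.7 kcal/mol. In toluene the conductor-like model lowers the barrier by 1.9 kcal/mol and SMD lowers it by 1.4 kcal/mol. In the conductor-like model the barrier comes out 1.8 kcal/mol lower in acetonitrile than in toluene.

The charges are IAO charges. The labelled atoms are the ketene carbons C6, C4 and C2 and the oxygen O9, the atoms at which C6-C2 forms, C4-O9 forms, and C6-C4 and C2-O9 each drop to a single bond. The labelled atoms bear 0.11 e more charge, whatever its sign, at the transition state than at the reactant end of the path. Take 100 steps computed alike whose labelled atoms bear over 0.10 e more charge, signs aside, at the transition state: acetonitrile in the conductor-like model lowers the barrier in 71 of them, leaves it about the same in 20 and raises it in 9; this step is among the 71 with the lower barrier; in SMD acetonitrile lowers this step's barrier.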